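The forecaster could see the structures, the bonds that change, the level, the medium and the questions asked; it could see no number of the calculation. It could not see how far either bond stretches, how much bonding remains at the top of the path, or how much energy the climb takes.

The reaction as drawn is `C[C:3]1(C#N)[CH2:2][CH2:1][CH2:6]1>>C[C:3](C#N)=[CH2:6].[CH2:1]=[CH2:2]`. On the left stands a four-membered carbon ring, with C3, C2, C1 and C6 in that order around it. C3 bears a methyl group and a cyano group, and the other three ring atoms are methylene groups. C3-C2 and C1-C6 break, and C3-C6 and C2-C1 each rise to a double bond. The ring comes apart into two alkenes, one with both substituents on C3 and one with none.

The forecaster reasoned that a radical centre developing at C3 would be tertiary and delocalised into the cyano group. It reasoned that breaking C3-C2 would yield the best-stabilised pair of radical ends, and it thought that breaking C1-C6 would yield two unstabilised primary centres. The forecaster expected C3-C2 to be much the longer distance at the transition state, and it expected C1-C6 to be stretched only modestly.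

The forecaster assumed that one bond would be nearly broken at the transition state and the other still substantially intact. It concluded that the geometry would sit roughly midway between the ring and the separated alkenes, and it judged the transition state to be central.

The forecaster argued that two strong carbon-carbon bonds would be traded for two pi bonds. The forecaster expected the cyano group to lower the cost by delocalising the developing radical, and it expected the methyl group to help a little more. From that the forecaster inferred a figure for the barrier.

Now the calculation. Does the path stop anywhere on its way from the ring to the alkenes? The path runs in one stage.

Next come the distances, and the ring is the place to start. The optimised ring has C3-C2 at 1.57 Å at the reactant end of the path and C1-C6 at 1.55 Å.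

At the top of the climb, the atoms have moved apart. Beside the cyano group, the calculation has C3-C2 at 2.12 Å at the transition state. The forecast of 2.45 Å for C3-C2 was 0.33 Å too long. Opposite it in the ring stands C1-C6 at 1.93 Å. The forecast of 2.05 Å for C1-C6 was 0.12 Å too long, which counts as a hit.

Lengths say where the atoms are; the next question is how much bonding the four ring bonds carry. The charges are IAO charges and the bond orders are of Wiberg's kind, in the IAO basis, at B3LYP-D3(BJ)/def2-SVP. The two bonds that break carry a C3-C2 bond order of 0.27 at the transition state and a C1-C6 bond order of 0.45. The two other ring bonds carry a C3-C6 bond order of 1.00 and a C2-C1 bond order of 1.15. C3-C2 stands at 72% of its change in bond order, and C1-C6 stands at 55% of its change in bond order. The two breaking bonds have made 63% of their change in bond order on average.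

Where on the path does that put the saddle point? The blind forecast that the transition state would be central does not hold: the saddle point is late.

What of the charges on the four ring carbons? Each atom is best read across the path, from one end of the ring opening to the top. The atom with the substituents has 0.01 e on C3 at the reactant end of the path and -0.18 e on C3 at the transition state. Its partner in the new double bond has -0.23 e on C6 at the reactant end of the path and -0.11 e on C6 at the transition state. The calculation assigns C1 -0.24 e on C1 at the reactant end of the path and -0.35 e on C1 at the transition state. For C2 the pair is -0.23 e on C2 at the reactant end of the path and -0.09 e on C2 at the transition state.

The last question is the energy, for the whole step and then for the climb. Unless something else is named, an energy here is an electronic energy at M06-2X/def2-TZVP on geometries from B3LYP-D3(BJ)/def2-SVP in the gas phase, and a barrier is counted from the minimum at the reactant end of the path. The whole step comes out with a reaction energy of 21.7 kcal/mol in electronic energy between the minima at the two ends of the path at M06-2X/def2-TZVP//B3LYP-D3(BJ)/def2-SVP in the gas phase. The climb comes out as a barrier in electronic energy above the minimum at the reactant end of the path at M06-2X/def2-TZVP//B3LYP-D3(BJ)/def2-SVP in the gas phase that comes to 88.2 kcal/mol. The blind forecast of 58.0 kcal/mol for the barrier in electronic energy above the minimum at the reactant end of the path at M06-2X/def2-TZVP//B3LYP-D3(BJ)/def2-SVP in the gas phase was 30.2 kcal/mol too low.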